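Take the drawing and read off the groups on the reacting atoms: `C[N@+:8](c1c(F)c(F)c(F)c(F)c1F)([CH2:4][C:2]#[CH:3])[O-:6]>>C[N:8](c1c(F)c(F)c(F)c(F)c1F)[O:6][CH:3]=[C:2]=[CH2:4]`. What stands on N8 in the reactant? Four groups: a methyl group, a pentafluorophenyl group, the oxygen O6 and the methylene carbon C4. N8 carries a formal positive charge, and O6, bonded to N8 alone, carries a formal negative charge. C4 bears two hydrogens and is joined by a single bond to C2. C2 bears no hydrogen and is joined by a triple bond to C3, the end of the chain, which bears one hydrogen. The step drawn here, read from left to right, is a [2,3] shift of propargylamine N-oxides to O-allenyl hydroxylamines.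

Which bonds change, then? In the reactant, O6 and C3 are unconnected, and in this step C3-O6 forms. C4-N8 breaks. C2-C4 rises to a double bond, and C3-C2 drops to a double bond. What is new in the product? You now find an oxygen bridge between N8 and C3, with O6 holding two single bonds and no formal charge. N8 has three neighbours and no formal charge either. The three carbons make an allene with C2 at its centre: C3 bears O6 and one hydrogen, and C4 is a methylene end.

Geometries from B3LYP-D3(BJ)/def2-SVP; on them electronic energies in the gas phase, barriers from the reactant at its lowest located minimum. -1.0 kcal/mol: by so much this step's barrier moves from M06-2X/def2-TZVP, 21.9 kcal/mol, to ωB97M-V/def2-TZVP, 20.9 kcal/mol. The moves of 36 steps computed alike in its class have the median -2.0 kcal/mol; the middle eight tenths reach from -2.7 kcal/mol to -1.0 kcal/mol: this step lies at the upper edge of that span. The class's median added to the barrier at M06-2X/def2-TZVP estimates the barrier at ωB97M-V/def2-TZVP for a next step computed alike, 1.0 kcal/mol being the allowance: among the steps counted the allowance covered eight of ten or more. This step's own barriers, 21.9 kcal/mol at M06-2X/def2-TZVP and 20.9 kcal/mol at ωB97M-V/def2-TZVP, differ by 1.0 kcal/mol; once the median is added the distance is 1.0 kcal/mol (the sum: 19.9 kcal/mol): within the allowance. This step is one of the 36 steps counted.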